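Look at what sits on the reacting atoms in `N[C:3](=O)[CH2:2][CH:5](O)[OH:8]>>O[CH:5]=[CH2:2].N[C:3](=O)[OH:8]`: C3 is the carbonyl carbon of a primary amide group, C2 is the methylene group next to it, and C5, on the far side of C2, carries one hydrogen and two hydroxyl groups, one of them with O8 as its oxygen. A class here gathers steps in which the same bonds change; in this step a carbon-oxygen bond forms, a carbon-carbon bond breaks, a carbon-oxygen bond breaks and a carbon-carbon single bond becomes a double bond; its fellow members are steps that start from one molecule, from two public data sets, recomputed here. The sorting looks at the changing bonds and at which of them share an atom, at nothing beyond in the molecule; the members hold up to 10 non-hydrogen atoms.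

Now, what happens to O8? It changes partners: the C5-O8 bond breaks and the C3-O8 bond forms. And what does C3 give up in exchange? Its link to the chain: the C2-C3 bond breaks. What about the bond between C5 and C2? The C5-C2 bond rises to a double bond. At the saddle point, C2, C3, O8 and C5 form a ring of four atoms. What comes away from all this? You get two molecules from one. The first, `[CH2:2]=[CH:5]O`, is vinyl alcohol: C5 now bears one hydroxyl group and a double bond to C2, which has become a methylene end. The second, `N[C:3](=O)[OH:8]`, is carbamic acid: C3 now bears O8 as a new hydroxyl group, beside its amino group and its carbonyl oxygen.

Barriers from the minimum at the reactant end of the path, in electronic energy, in the gas phase, on geometries optimised at B3LYP-D3(BJ)/def2-SVP. From B3LYP/def2-SVP to B3LYP-D3(BJ)/def2-SVP this step's barrier goes from 75.1 kcal/mol to 74.9 kcal/mol: by -0.2 kcal/mol. For that change the class's median is -0.1 kcal/mol over 343 steps computed alike; eight of ten lie between -0.8 kcal/mol and +0.4 kcal/mol; this step lies inside that span. In the median the class hardly moves, by -0.1 kcal/mol: what matters is the allowance; the barrier at B3LYP-D3(BJ)/def2-SVP of a next step computed alike is estimated by its barrier at B3LYP/def2-SVP with the class's median added, give or take 0.7 kcal/mol: of the steps counted, eight of ten or more bear that out. On this step itself the barrier at B3LYP/def2-SVP lies 0.2 kcal/mol from the one at B3LYP-D3(BJ)/def2-SVP; the median added brings it to 75.0 kcal/mol, 0.1 kcal/mol away: within the allowance. This step is one of the 343 steps counted.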